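The bonds to be made and broken can be read from the reaction as drawn, `COC(=O)[c:7]1c(=O)o[cH:4][cH:9][cH:2]1.C[Se][CH:3]=[CH2:5]>>COC(=O)[C@@:7]12C(=O)O[C@@H:4]([CH:9]=[CH:2]1)[C@H:3]([Se]C)[CH2:5]2`. As drawn, from left to right, this step is a Diels-Alder reaction of a 2-pyrone with an alkene. Two bonds form, C7-C5 and C4-C3, and no pair of bonded atoms is parted outright. The pyrone `COC(=O)[c:7]1[cH:2][cH:9][cH:4]oc1=O` is a six-membered ring of five carbons and one oxygen, with a lactone carbonyl carbon between that oxygen and C7. C7 bears the methyl ester group and is bonded to the lactone carbonyl carbon and to C2. C4 bears one hydrogen and is bonded to the ring oxygen and to C9. C2 and C9 each bear one hydrogen. The alkene `[CH2:5]=[CH:3][Se]C` has two unlike ends: C3 bears a methylselanyl group and one hydrogen, and C5 is a methylene end. C5-C3 drops to a single bond. C7-C2 drops to a single bond, C9-C4 drops to a single bond, and C2-C9 rises to a double bond. The product `COC(=O)[C@:7]12[CH:2]=[CH:9][C@H:4](OC1=O)[C@H:3]([Se]C)[CH2:5]2` is bicyclic: a new six-membered carbon ring runs through C7, C2, C9, C4, C3 and C5, and the lactone unit bridges C7 and C4. C7 now bears four carbon neighbours, and C4 bears the ring oxygen, one hydrogen and two carbons. Gas phase, electronic energies, barriers from the separated molecules; the geometries come from B3LYP-D3(BJ)/def2-SVP. From B3LYP-D3(BJ)/def2-SVP to B3LYP-D3(BJ)/def2-TZVP this step's barrier goes from 15.5 kcal/mol to 20.1 kcal/mol: by +4.6 kcal/mol. In its class, 180 steps computed alike, the same change comes to +4.8 kcal/mol in the median and to between +4.0 kcal/mol and +6.1 kcal/mol in eight of ten: this step lies inside that span. The barrier at B3LYP-D3(BJ)/def2-TZVP of a next step computed alike is estimated by its barrier at B3LYP-D3(BJ)/def2-SVP with the class's median added, give or take 1.3 kcal/mol: eight of ten or more of the counted steps lay inside. With nothing added this step's barriers at B3LYP-D3(BJ)/def2-SVP and at B3LYP-D3(BJ)/def2-TZVP lie 4.6 kcal/mol apart; the sum with the median, 20.3 kcal/mol, is 0.2 kcal/mol off, within the allowance. This step is one of the 180 steps counted.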